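The ring in which the bonds change has five atoms, and the reaction as drawn names them: `C/[N:4]=[N+:3](\C)[N-:6]C(=O)CC#N.N#CC[C:5]#[CH:1]>>C[N:4]1[N:3](C)[N:6](C(=O)CC#N)[CH:1]=[C:5]1CC#N`. As drawn, from left to right, this step is a 1,3-dipolar cycloaddition of an azimine to an alkyne. N4 and N3 each carry a methyl group, N6 carries the acyl group with its cyano end, C5 carries the cyanomethyl group and C1 its hydrogen. N4-C5 and N6-C1 are the two new bonds that close the ring; N4-N3 drops to a single bond, and the triple bond C5-C1 is a double bond in the product.

How high is the saddle point on the way there, and what exactly does "the barrier" mean? A sceptic asks first what is being counted and from where. The ground has to be fixed before any number: what follows is electronic energy at ωB97M-V/def2-TZVP on geometries from B3LYP-D3(BJ)/def2-SVP in the gas phase wherever nothing else is named, with each barrier counted from the separated molecules. On those terms, the saddle point has a barrier of 10.2 kcal/mol in electronic energy above the separated molecules at ωB97M-V/def2-TZVP//B3LYP-D3(BJ)/def2-SVP in the gas phase.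

Does that number cover the vibrations? Its kind of energy leaves them out, and each added term has to be examined on its own. Zero-point energy is the first term to check. The saddle point then has a barrier of 11.4 kcal/mol in electronic energy with zero-point energy above the separated molecules at ωB97M-V/def2-TZVP//B3LYP-D3(BJ)/def2-SVP in the gas phase. What does enthalpy do? Going from electronic energy to enthalpy at B3LYP-D3(BJ)/def2-SVP in the gas phase moves the barrier, counted from the separated molecules, by 0.7 kcal/mol, which counts as about the same. The saddle point then has a barrier of 10.9 kcal/mol in enthalpy above the separated molecules at ωB97M-V/def2-TZVP//B3LYP-D3(BJ)/def2-SVP in the gas phase.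

Free energy comes next, taken harmonically to begin with. Here the saddle point has a barrier of 24.2 kcal/mol in free energy (harmonic, 1 atm) above the separated molecules at ωB97M-V/def2-TZVP//B3LYP-D3(BJ)/def2-SVP in the gas phase. Going from electronic energy to free energy (harmonic, 1 atm) at B3LYP-D3(BJ)/def2-SVP in the gas phase raises the barrier, counted from the separated molecules, by 13.9 kcal/mol.

How much depends on the treatment of the softest vibrations? The treatment of low modes after Grimme gives each vibration an entropy between that of a harmonic oscillator and that of a free rotor, closer to the rotor the softer the vibration, while zero-point energy and enthalpy stay harmonic. With that treatment the saddle point has a barrier of 25.2 kcal/mol in free energy (low modes after Grimme, 1 atm) above the separated molecules at ωB97M-V/def2-TZVP//B3LYP-D3(BJ)/def2-SVP in the gas phase. Going from electronic energy to free energy (low modes after Grimme, 1 atm) at B3LYP-D3(BJ)/def2-SVP in the gas phase raises the barrier, counted from the separated molecules, by 14.9 kcal/mol.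

What of the standard state, the last thing to pin down? Taken harmonically, the change of standard state gives a barrier of 22.3 kcal/mol in free energy (harmonic, 1 M) above the separated molecules at ωB97M-V/def2-TZVP//B3LYP-D3(BJ)/def2-SVP in the gas phase. With low modes after Grimme, it gives a barrier of 23.3 kcal/mol in free energy (low modes after Grimme, 1 M) above the separated molecules at ωB97M-V/def2-TZVP//B3LYP-D3(BJ)/def2-SVP in the gas phase.

And where does the step lead, once the ring has closed? The calculation finds a reaction energy of -47.5 kcal/mol in electronic energy between the minima at the two ends of the path at B3LYP-D3(BJ)/def2-SVP in the gas phase. The step ends with a reaction energy of -48.7 kcal/mol in electronic energy between the minima at the two ends of the path at ωB97M-V/def2-TZVP//B3LYP-D3(BJ)/def2-SVP in the gas phase.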